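`FC(F)(F)O/[CH:8]=[CH:3]/[CH2:4][N:7]=[N+:9]=[N-:1]`

The oxygen of a trifluoromethoxy group sits on C8, the alkene runs from C8 to C3, and the neighbouring methylene carbon C4 carries the azide through N7, as the drawn step shows: `FC(F)(F)O/[CH:8]=[CH:3]/[CH2:4][N:7]=[N+:9]=[N-:1]>>FC(F)(F)O[C@@H:8]([N:1]=[N+:9]=[N-:7])[CH:3]=[CH2:4]`. C3, in the middle of the carbon chain, bears one hydrogen and no group. On the right-hand side the azide hangs from C8 through N1, its other terminal nitrogen, so C8 now holds both the oxygen and the azide, and C4 has become the end of a vinyl group.

Reading the drawing bond by bond, N1-C8 forms and N7-C4 breaks. C4-C3 rises to a double bond, and C3-C8 drops to a single bond. The step drawn here, read from left to right, is a [3,3]-sigmatropic shift of an allylic azide (Winstein rearrangement). Three questions are open. How stretched are the two carbon-nitrogen bonds at the saddle point? Does one of them move ahead of the other? And how high is the climb?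

The breaking bond begins as N7-C4 at 1.48 Å at the reactant end of the path, and the new bond ends as N1-C8 at 1.47 Å at the product end of the path. Between these ends, the optimised saddle point has lengths of 2.10 Å for N1-C8 and 2.17 Å for N7-C4 at the transition state. Bond orders are Wiberg bond orders in the IAO basis and charges are IAO charges, at B3LYP-D3(BJ)/def2-SVP. How far has each bond come? N1-C8 has covered 36% of the way to its product bond order at the transition state, and N7-C4 has covered 67% of the way to its product bond order. The two forming and breaking bonds have made 52% of their change in bond order on average, and the transition state is central. As for the sequence, along the path N7-C4 changes before N1-C8, and the path has a single stage.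

What of the bonds in between? The carbon chain shows C4-C3 with a bond order of 1.52 at the transition state and C3-C8 with a bond order of 1.37. The azide shows N1-N9 with a bond order of 1.88 and N9-N7 with a bond order of 1.93.

What happens to the charge on the two atoms of the new bond? They start as N1 with a charge of -0.18 e at the reactant end of the path and C8 with a charge of 0.05 e. They then stand as N1 with a charge of -0.32 e at the transition state and C8 with a charge of 0.14 e.

Now the height of the climb. The level is PBE0-D3(BJ)/def2-SVP//B3LYP-D3(BJ)/def2-SVP in the gas phase and the energies are given in electronic energy, unless something else is named; a barrier is counted from the reactant at its lowest located minimum. In the calculation, keeping the structures of the saddle point and of the minima on both sides as B3LYP-D3(BJ)/def2-SVP gave them, the barrier in electronic energy above the reactant at its lowest located minimum in the gas phase is 25.5 kcal/mol at B3LYP-D3(BJ)/def2-SVP, 23.8 kcal/mol at B3LYP-D3(BJ)/def2-TZVP, 28.6 kcal/mol at M06-2X/6-311+G(d,p), 28.7 kcal/mol at M06-2X/def2-TZVP and 28.7 kcal/mol at PBE0-D3(BJ)/def2-SVP. Does a continuum solvent shift that figure? In the computed series, going from the gas phase to the SMD (solvation model based on density) continuum model of acetonitrile at B3LYP-D3(BJ)/def2-SVP, in electronic energy, lowers the barrier, counted from the reactant at its lowest located minimum, by 2.1 kcal/mol. And where does the step end? The calculation gives a reaction energy of -0.3 kcal/mol in electronic energy between the separate, relaxed molecules of the two sides at PBE0-D3(BJ)/def2-SVP//B3LYP-D3(BJ)/def2-SVP in the gas phase.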